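`O=[C:4]1[O:6][CH2:1][CH:8]=[CH:2][C@H:3]1C1CC1`

Bonds C3-C4 and C1-O6 have to break in `O=[C:4]1[O:6][CH2:1][CH:8]=[CH:2][C@H:3]1C1CC1>>O=[C:4]=[O:6].C1CC1/[CH:3]=[CH:2]/[CH:8]=[CH2:1]`: what is each molecule on the two sides, and what changes between the labelled atoms?

The step drawn here, read from left to right, is a retro-hetero-Diels-Alder loss of carbon dioxide from a 3,6-dihydro-2-pyranone to a diene.

The reactant `O=[C:4]1[O:6][CH2:1][CH:8]=[CH:2][C@H:3]1C1CC1` is a cyclic ester with a six-membered ring. Its ring runs from the carbonyl carbon C4 through the ring oxygen O6 to the methylene carbon C1, then on to C8 and C2, which share the ring's double bond, and reaches C3, which is bonded back to C4. C3 carries one hydrogen and a cyclopropyl group and is a stereocentre as drawn.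

The product side holds two separate molecules. One is carbon dioxide `O=[C:4]=[O:6]`, in which C4 carries O6 and the carbonyl oxygen of the ester. The other is the diene `[CH2:1]=[CH:8]/[CH:2]=[CH:3]/C1CC1`, an open chain of C3, C2, C8 and C1, with the cyclopropyl group on C3 and C1 as a methylene end; the cyclopropyl group and C8 are drawn trans across C3-C2.

The drawing shows no bond between atoms that were unbonded in the reactant. C3-C2, C8-C1 and O6-C4 each rise to a double bond. C2-C8 drops to a single bond.

A reaction energy is the difference between the separate, relaxed molecules of the two sides; the geometries come from B3LYP-D3(BJ)/def2-SVP and stay the same at both levels; the comparison is of electronic energies in the gas phase. For this step the calculation gives a reaction energy of -2.4 kcal/mol at B3LYP-D3(BJ)/def2-SVP and of -9.0 kcal/mol at B3LYP-D3(BJ)/def2-TZVP: a shift of -6.6 kcal/mol. Within the class, over 492 counted steps, the same change of level shifts the reaction energy by -6.4 kcal/mol in the median, by -7.1 kcal/mol to -5.9 kcal/mol in eight of ten; among those counted, this step lies inside that span. Given a further step of the class, the class's rule gives that step's reaction energy at B3LYP-D3(BJ)/def2-TZVP as the one at B3LYP-D3(BJ)/def2-SVP less 6.4 kcal/mol, give or take 0.7 kcal/mol, that span's farthest reach from its median; such a margin covers the move from one level to the other and says nothing of the error left at the second. For this step the rule yields -2.4 kcal/mol less 6.4 kcal/mol, that is -8.8 kcal/mol; the value computed at B3LYP-D3(BJ)/def2-TZVP is -9.0 kcal/mol; the difference, 0.2 kcal/mol, is inside the margin.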